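In `CC(=O)O[C@H:4](C)/[CH:1]=[CH:8]\[CH:3]=[CH2:2]` the migrating hydrogen H4 sits on C4, a saturated carbon that also carries a methyl group and the oxygen of the acetate group. C4 is joined to C1, the near end of a four-carbon diene chain running through C8 and C3 to the terminal methylene carbon C2. In the product `CC(=O)O/[C:4](C)=[CH:1]/[CH:8]=[CH:3]\[CH3:2]` the hydrogen has moved to the other end of that chain. H4-C4 breaks and H4-C2 forms. C4-C1 rises to a double bond, as does C8-C3. C1-C8 drops to a single bond, and so does C3-C2. C2 ends as a methyl carbon, and C4 becomes an alkene carbon that still bears the acetate oxygen.

From the structures alone, the forecaster pictured a hydrogen passed from one chain end to the other within a cyclic arrangement. The forecaster reasoned that the unsubstituted pentadiene case should serve as the reference for the barrier. It reasoned that the oxygen and the methyl group on C4 would weaken the bond to H4 and would stabilise whatever cationic or radical character might develop there, so that the barrier should lie under the reference. For the energy balance, the forecaster argued that exchanging a tertiary allylic bond to hydrogen for a primary one should be favourable. It thought that the more substituted product diene and the conjugation of the oxygen lone pairs with the new double bond would add to this, so the step was expected to release energy.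

A convention comes before any value: what follows is electronic energy at ωB97M-V/def2-TZVP on geometries from B3LYP-D3(BJ)/def2-SVP in the gas phase wherever nothing else is named, with each barrier counted from the reactant at its lowest located minimum. For the hydrogen shift the calculation finds a barrier of 39.0 kcal/mol in electronic energy above the reactant at its lowest located minimum at ωB97M-V/def2-TZVP//B3LYP-D3(BJ)/def2-SVP in the gas phase. On the height of that saddle point, the blind forecast of 32.0 kcal/mol for the barrier in electronic energy above the reactant at its lowest located minimum at ωB97M-V/def2-TZVP//B3LYP-D3(BJ)/def2-SVP in the gas phase came out 7.0 kcal/mol too low. The products side is described by a -1.8 kcal/mol reaction energy in electronic energy between the separate, relaxed molecules of the two sides at ωB97M-V/def2-TZVP//B3LYP-D3(BJ)/def2-SVP in the gas phase. The blind forecast of -5.0 kcal/mol for the reaction energy in electronic energy between the separate, relaxed molecules of the two sides at ωB97M-V/def2-TZVP//B3LYP-D3(BJ)/def2-SVP in the gas phase came out 3.2 kcal/mol too low.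

The same saddle point admits a second starting point. Following the path back on the reactant side yields a barrier of 36.7 kcal/mol in electronic energy above the minimum at the reactant end of the path at ωB97M-V/def2-TZVP//B3LYP-D3(BJ)/def2-SVP in the gas phase. The choice of method is a further variable: on the geometries optimised at B3LYP-D3(BJ)/def2-SVP, the saddle point's and those of the minima on both sides, the barrier in electronic energy above the reactant at its lowest located minimum in the gas phase comes to 34.9 kcal/mol at B3LYP-D3(BJ)/def2-SVP, 38.4 kcal/mol at ωB97X-D/6-311+G(d,p), 36.5 kcal/mol at ωB97X-D/def2-SVP, 38.5 kcal/mol at ωB97X-D/def2-TZVP and 39.0 kcal/mol at ωB97M-V/def2-TZVP. Expressed as a shift, set against B3LYP-D3(BJ)/def2-SVP, ωB97X-D/def2-SVP//B3LYP-D3(BJ)/def2-SVP raises the barrier, counted from the reactant at its lowest located minimum, by 1.6 kcal/mol, both in electronic energy in the gas phase. With the triple-zeta set, set against B3LYP-D3(BJ)/def2-SVP, ωB97X-D/def2-TZVP//B3LYP-D3(BJ)/def2-SVP raises the barrier, counted from the reactant at its lowest located minimum, by 3.7 kcal/mol, both in electronic energy in the gas phase.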